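Start with the two molecules as drawn. One partner is the nitrone `C/[N+:3]([O-:7])=[CH:1]/c1cccc(Cl)c1`. Its nitrogen, N3, carries a methyl group and a formal positive charge. O7 sits on that nitrogen with the formal negative charge, and a double bond runs from N3 to C1. C1 holds one hydrogen and a phenyl ring bearing a chlorine. The other partner is the alkyne `C[C:6]#[C:5]C(F)(F)F`. Its triple bond joins C6, which carries a methyl group, to C5, which carries the trifluoromethyl group. The two ends of the alkyne are plainly different, and each can take either end of the nitrone, C1 or O7. That gives a fork with two branches.

Path 1 is drawn as `C/[N+:3]([O-:7])=[CH:1]/c1cccc(Cl)c1.C[C:6]#[C:5]C(F)(F)F>>C[N:3]1[O:7][C:5](C(F)(F)F)=[C:6](C)[C@H:1]1c1cccc(Cl)c1`. Here C1-C6 forms and O7-C5 forms: the oxygen goes to the carbon with the trifluoromethyl group, and the carbon with the chlorophenyl ring goes to the carbon with the methyl group. Path 2 is drawn as `C/[N+:3]([O-:7])=[CH:1]/c1cccc(Cl)c1.C[C:6]#[C:5]C(F)(F)F>>C[N:3]1[O:7][C:6](C)=[C:5](C(F)(F)F)[C@H:1]1c1cccc(Cl)c1`. Here C1-C5 forms and O7-C6 forms, with the alkyne turned end for end. No bond is drawn as broken on either branch. Each product is a five-membered ring holding N3, O7, C1 and both alkyne carbons. In that ring C1-N3 drops to a single bond, the old triple bond is a double bond, and neither N3 nor O7 carries a formal charge. C1 ends up with four different groups on it. The two products are isomers, and they differ in which ring carbon bears which group.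

That leaves several open questions. How long are the new bonds at each transition state, and how far have they come? How high is each barrier? Which product lies deeper?

On both branches the reacting atoms form a ring of five atoms at the transition state. For the progress of the bonds, the bond orders are of Wiberg's kind, in the IAO basis, at B3LYP-D3(BJ)/def2-SVP. Take path 1. The optimised structure has C1-C6 at 2.23 Å and O7-C5 at 2.01 Å at the transition state of path 1. How far have these two bonds come? C1-C6 has made 34% of its change in bond order, and O7-C5 has made 34% of its change in bond order.

Now turn the alkyne round. The optimised structure of path 2 has C1-C5 at 2.23 Å and O7-C6 at 2.05 Å at the transition state of path 2. The progress of these bonds comes next: C1-C5 has made 31% of its change in bond order, and O7-C6 has made 31% of its change in bond order.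

Now for the energies. The setting, unless another is named: electronic energy, ωB97M-V/def2-TZVP//B3LYP-D3(BJ)/def2-SVP, the gas phase, with a barrier measured from the separated molecules. What barrier does each path have? In the calculation, going from path 1 to path 2 lowers the barrier in electronic energy above the separated molecules at ωB97M-V/def2-TZVP//B3LYP-D3(BJ)/def2-SVP in the gas phase by 3.4 kcal/mol, from 13.1 kcal/mol to 9.7 kcal/mol. On these numbers, path 2 is favoured over path 1, of the paths computed.

Where do the two transition states sit along their paths? The transition state is early in both paths.

What about the two rings at the end of the paths? Path 1 gives the ring with the trifluoromethyl group on the carbon bonded to oxygen, and path 2 gives the ring with the methyl group there. For these two products, the reaction energy in electronic energy between the separate, relaxed molecules of the two sides at ωB97M-V/def2-TZVP//B3LYP-D3(BJ)/def2-SVP in the gas phase on path 1, -46.6 kcal/mol, is higher than that on path 2, -53.5 kcal/mol.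

How do the barriers look with the energies taken from the method behind the geometries? The barrier in electronic energy above the separated molecules at B3LYP-D3(BJ)/def2-SVP in the gas phase on path 2, 5.6 kcal/mol, is lower than that on path 1, 9.1 kcal/mol.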